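Which bonds change in the step `CC[N+:4](=[CH2:1])[O-:6].C/[N:5]=[CH:8]/CC(F)F>>CC[N:4]1[CH2:1][C@H:8](CC(F)F)[N:5](C)[O:6]1`, and where does its barrier stand among steps of its class?

In `[CH2:1]=[N+:4]([O-:6])CC` the nitrogen N4 bears an ethyl group and a formal positive charge; it is double-bonded to the methylene carbon C1 and single-bonded to O6, which carries the formal negative charge. In `C/[N:5]=[CH:8]/CC(F)F` the nitrogen N5 bears a methyl group and is double-bonded to C8, which bears one hydrogen and a chain of two carbons with both fluorine atoms on its end carbon. As drawn, from left to right, this step is a 1,3-dipolar cycloaddition of a nitrone to an imine. This way round is one of two ways in which these two partners could add; calculation alone does not settle which way such partners take in an experiment.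

Two bonds form: C1-C8 joins the methylene carbon of the nitrone to the imine carbon, and O6-N5 joins the nitrone oxygen to the imine nitrogen. C1-N4 drops to a single bond, and C8-N5 drops to a single bond. In the product `CC[N:4]1[CH2:1][C@H:8](CC(F)F)[N:5](C)[O:6]1` these changes close a ring through N4, C1, C8, N5 and O6; O6 now bears both nitrogens, C8 is a stereocentre drawn in one configuration, and N4 and O6 carry no formal charge.

Counted from the separated molecules: electronic energies, gas phase, geometries from B3LYP-D3(BJ)/def2-SVP throughout. At M06-2X/def2-TZVP this step's barrier is 22.7 kcal/mol, at ωB97M-V/def2-TZVP 21.2 kcal/mol: a move by -1.5 kcal/mol. That move has a median of -0.7 kcal/mol in its class (65 steps computed alike) and runs from -1.1 kcal/mol to -0.3 kcal/mol in eight of ten: this step lies under the lower end of that span. The class's median added to the barrier at M06-2X/def2-TZVP estimates the barrier at ωB97M-V/def2-TZVP for a next step computed alike, 0.4 kcal/mol being the allowance: it held in eight of ten or more of these steps. If nothing is added, this step's barrier at M06-2X/def2-TZVP is 1.5 kcal/mol off the one at ωB97M-V/def2-TZVP; the class's median added gives a sum of 22.0 kcal/mol, 0.8 kcal/mol away: outside the allowance. None of the 65 steps counted is this step.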